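Student: In `CC/[CH:5]=[CH:6]/[CH2:2][Si:9](F)(F)F>>CC[C@H:5]([CH:6]=[CH2:2])[Si:9](F)(F)F`, how does the silicon get from one end of the chain to the other, and what does the move cost?

Tutor: Let us name the changes. Si9-C2 breaks and Si9-C5 forms. The step drawn here, read from left to right, is a 1,3-silyl shift of an allylsilane.

Now read both sides as drawn. On the left, C2 is a methylene carbon that carries Si9, and the double bond lies between C5 and C6. C5 bears the ethyl group and one hydrogen. On the right, C6-C5 drops to a single bond and C2-C6 rises to a double bond, so C2 ends as the methylene end of a vinyl group. Si9 keeps its three fluorines on both sides, and the ethyl group stays on C5.

That leaves several open questions. How close is silicon to each end carbon at the saddle point? How far has each bond changed there? Where does charge move during the shift? Does the path stop at an intermediate? And how high is the climb?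

Start with the distances. The optimised structure has Si9-C2 measuring 1.85 Å at the reactant end of the path, and the path closes with Si9-C5 measuring 1.86 Å at the product end of the path. Between those ends, the saddle point holds Si9-C5 at 2.16 Å and Si9-C2 at 2.17 Å at the transition state, and it has a single imaginary frequency of 386i cm-1.

Next comes the bonding, and here the charges are IAO charges and the bond orders are of Wiberg's kind, in the IAO basis, at B3LYP-D3(BJ)/def2-SVP. The silicon bridge shows an Si9-C5 bond order of 0.36 at the transition state and an Si9-C2 bond order of 0.36. The three-carbon chain shows a C2-C6 bond order of 1.28 and a C6-C5 bond order of 1.28. Si9-C5 has covered 42% of the way to its product bond order, and Si9-C2 has covered 60% of the way to its product bond order. On average the two forming and breaking bonds stand at 51% of their change in bond order, and the saddle point is central. The step has a synchronicity of 0.82 at the transition state.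

What about charge? The carbon that gives up silicon has C2 with a charge of -0.58 e at the reactant end of the path and C2 with a charge of -0.47 e at the transition state. The carbon that receives silicon has C5 with a charge of -0.13 e at the reactant end of the path and C5 with a charge of -0.29 e at the transition state. The migrating atom itself has Si9 with a charge of 1.77 e at the reactant end of the path and Si9 with a charge of 1.76 e at the transition state.

Is there a stop along the way? In the calculation, the path has a single stage.

Now we can turn to the energy. Unless something else is named, barriers are counted from the reactant at its lowest located minimum and given in enthalpy, in the gas phase, at ωB97M-V/def2-TZVP//B3LYP-D3(BJ)/def2-SVP. For this shift the calculation gives a 45.8 kcal/mol barrier in enthalpy above the reactant at its lowest located minimum at ωB97M-V/def2-TZVP//B3LYP-D3(BJ)/def2-SVP in the gas phase. And where does the step end? It closes with a reaction energy of 3.2 kcal/mol in enthalpy between the reactant and the product, each at its lowest located minimum at ωB97M-V/def2-TZVP//B3LYP-D3(BJ)/def2-SVP in the gas phase.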